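In `O=[C:2]1[CH2:7]/[C:3](=C\Cc2ccccc2)[O:1]1>>O=[C:2]=[O:1].C(Cc1ccccc1)=[C:3]=[CH2:7]`, the bonds that have to change are all four bonds of the ring: C7-C2 and O1-C3 break, C7-C3 rises to a double bond, and C2-O1 rises to a double bond. No new bond forms between atoms that stand apart in the reactant. The reactant `O=[C:2]1[CH2:7]/[C:3](=C\Cc2ccccc2)[O:1]1` is a four-membered lactone whose ring runs from O1 to C2, on to C7, on to C3 and back to O1. C2 is the carbonyl carbon of the lactone, O1 is the ring oxygen, and C7 is a ring methylene. C3 bears an exocyclic carbon-carbon double bond, whose outer carbon carries one hydrogen and a benzyl group. C7-C2 and O1-C3 stand opposite each other in the ring, so breaking them cuts the ring into two fragments of two ring atoms each: C2 with O1, and C3 with C7. Each ring atom has one ring bond broken, and its other ring bond is the one that rises to a double bond, so every atom keeps its valence. The fragment with C2 takes the carbonyl oxygen along and leaves as carbon dioxide, `O=[C:2]=[O:1]`, in which C2 stands between two doubly bonded oxygen atoms. The fragment with C3 becomes the allene `[CH2:7]=[C:3]=CCc1ccccc1`. C3 is the central carbon of this allene, doubly bonded to C7 and to the outer carbon, and C7 ends as its terminal methylene. The benzyl group and its phenyl ring stay as drawn. One molecule gives two, and neither side of the arrow bears a formal charge as drawn. How high is the saddle point of this cleavage?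

Each number in a solvent rests on single points at the gas-phase geometries, in electronic energy at B3LYP-D3(BJ)/def2-SVP, and is set against the gas phase; the barrier is counted from the minimum at the reactant end of the path; up to 0.5 kcal/mol counts as about the same. For the cleavage of the lactone, the calculation gives a barrier of 47.5 kcal/mol in the gas phase. That saddle point connects the lactone with the pair of carbon dioxide and the allene. With the conductor-like model, acetonitrile lowers the barrier by 3.0 kcal/mol; toluene lowers it by 1.6 kcal/mol. With SMD, acetonitrile lowers the barrier by 2.3 kcal/mol; toluene lowers it by 1.1 kcal/mol. Between the conductor-like model and SMD the barrier differs most for acetonitrile: by 0.7 kcal/mol, SMD's being the higher. The charges are IAO charges. The labelled atoms are the ring atoms of the lactone as drawn, O1, C2, C3 and C7, and at them C7-C2 and O1-C3 break, and C7-C3 and C2-O1 rise to double bonds. At the transition state the labelled atoms bear 0.33 e more charge, signs aside, than at the reactant end of the path. In every 100 steps computed alike whose labelled atoms bear over 0.10 e more charge, signs aside, at the transition state, acetonitrile in the conductor-like model lowers the barrier in 62, raises it in 17 and leaves it about the same in 21: this step belongs to the 62 with the lower barrier; in SMD acetonitrile lowers this step's barrier.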